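In the reaction `NN(O)/[CH:7]=[C:4](/[CH:9]=O)[NH2:5]>>NN(O)[CH:7]([CH:9]=O)[C-:4]=[NH2+:5]`, the reactant is an open-chain alkene with its double bond between C4 and C7. C4 carries two substituents and no hydrogen: the amino group of N5 and a formyl group, whose carbon is C9. C7 carries one hydrogen and a nitrogen atom that itself bears an amino group and a hydroxyl group. The reactant as drawn has no formal charges. Its class: steps of two public data sets, computed anew, in which bonds between the same elements form, break and change their order in the same pattern.

Reactant and product are isomers, and C9 stands at the centre of the change. One bond breaks, C4-C9, and one bond forms, C7-C9: the formyl group passes from one alkene carbon to the other, and its carbon-oxygen double bond and its hydrogen stay as drawn. Two other bonds change their order in the drawn structures: C4-C7 drops to a single bond, and C4-N5 rises to a double bond. The nitrogen substituent on C7 stays intact on both sides, with its nitrogen-nitrogen and nitrogen-oxygen bonds as they were. At the saddle point, C4, C7 and C9 form a three-membered ring, and C4-N5 lies outside it.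

New in the product is a saturated C7, which bears its hydrogen, the substituted nitrogen, the formyl group and C4. C4 is left with two neighbours, C7 and N5, and bears a formal negative charge. N5 keeps its two hydrogens and bears a formal positive charge, and the product as drawn is neutral overall.

On geometries from B3LYP-D3(BJ)/def2-SVP throughout: electronic energies in the gas phase, with barriers from the minimum at the reactant end of the path. +0.2 kcal/mol: by so much this step's barrier moves from B3LYP/def2-SVP, 54.9 kcal/mol, to B3LYP-D3(BJ)/def2-SVP, 55.1 kcal/mol. For that change the class's median is -0.1 kcal/mol over 116 steps computed alike; eight of ten lie between -0.6 kcal/mol and +0.3 kcal/mol; this step lies inside that span. The class's median move, -0.1 kcal/mol, is small: what counts on a next step of this class computed alike is the allowance: the barrier at B3LYP/def2-SVP with the median added came within 0.5 kcal/mol of the barrier at B3LYP-D3(BJ)/def2-SVP in eight of ten or more of these steps. For this step too the sum came within the allowance: 54.8 kcal/mol, 0.3 kcal/mol from its barrier at B3LYP-D3(BJ)/def2-SVP; without the median added the miss is 0.2 kcal/mol; this step is itself among the 116 steps counted.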